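Two bonds have to be made in `[F:7][C:5][F:3].N#CC[C:2]#[C:9]C(F)(F)F>>N#CC[C:2]1=[C:9](C(F)(F)F)[C@@:5]1([F:7])[F:3]`: C5-C2 and C5-C9, and neither side of the drawing shows a bond that breaks. As drawn, from left to right, this step is an addition of a singlet carbene to an alkyne (a cyclopropene forms). The carbene is `[F:7][C:5][F:3]`, difluorocarbene, whose C5 carries F7 and F3 and no further atom. The alkyne is `N#CC[C:2]#[C:9]C(F)(F)F`, with its triple bond between C2 and C9. C2 bears a cyanomethyl group, a methylene carbon linked to the cyano group, and C9 bears a trifluoromethyl group. Neither alkyne carbon bears a hydrogen atom, and C5 bears none either. The triple bond C2-C9 drops to a double bond. New in the product `N#CC[C:2]1=[C:9](C(F)(F)F)[C:5]1([F:7])[F:3]` is a three-membered ring of C2, C5 and C9, which holds that double bond; C5 is now bonded to four atoms, C2, C9, F7 and F3. Gas phase, electronic energies, barriers from the separated molecules; the geometries come from B3LYP-D3(BJ)/def2-SVP. This step's barrier is 8.0 kcal/mol at B3LYP/def2-SVP and 4.1 kcal/mol at B3LYP-D3(BJ)/def2-SVP: it moves by -3.9 kcal/mol. In its class, 82 steps computed alike, the same change comes to -4.4 kcal/mol in the median and to between -5.2 kcal/mol and -3.6 kcal/mol in eight of ten: this step lies inside that span. For a next step of this class computed alike, add the class's median to its barrier at B3LYP/def2-SVP and allow 0.8 kcal/mol either way for the barrier at B3LYP-D3(BJ)/def2-SVP: eight of ten or more of the counted steps lay inside. Taken as it is, this step's barrier at B3LYP/def2-SVP misses the one at B3LYP-D3(BJ)/def2-SVP by 3.9 kcal/mol; the class's median added gives a sum of 3.6 kcal/mol, 0.5 kcal/mol away: within the allowance. The 82 steps counted include this step.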